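`O=[C:5]=[CH:3]F.C[CH:6]=[O:7]>>C[C@@H:6]1[C@@H:3](F)[C:5](=O)[O:7]1`

`O=[C:5]=[CH:3]Br.C[CH:6]=[O:7]>>C[C@@H:6]1[C@@H:3](Br)[C:5](=O)[O:7]1`

Each of the two reactions drawn here, read from left to right, is a [2+2] cycloaddition of a ketene with a carbonyl compound to a beta-lactone.

Same in the fluoro member and the bromo member: the partner is acetaldehyde, whose C6 carries a methyl group and a hydrogen and is double-bonded to O7. It meets a ketene whose central carbon, C5, is double-bonded to its own oxygen and to C3. Two bonds form, C3-C6 and C5-O7. No bond breaks outright as drawn. C3-C5 drops to a single bond, and C6-O7 drops to a single bond. C5 keeps its carbonyl oxygen. The one change is the halogen on C3: fluorine in the fluoro member, bromine in the bromo member, with a hydrogen on that carbon in each. C3 is a reacting atom, so the group sits directly on an atom that gains a bond. Each product is a four-membered ring of three carbons and one oxygen, with the methyl group and the halogen on neighbouring ring carbons.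

Gaps of 1.0 kcal/mol or less are left uncalled; one set of geometries, from B3LYP-D3(BJ)/def2-SVP, serves both levels; the barriers are given in electronic energy, in the gas phase; the two barriers have the same kind of zero: the separated molecules.

The fluoro member's barrier stands at 12.5 kcal/mol and the bromo member's at 19.1 kcal/mol at M06-2X/def2-TZVP; between the two lies a gap of 6.6 kcal/mol, the fluoro member being the lower.

The fluoro member comes to a barrier of 11.7 kcal/mol at ωB97M-V/def2-TZVP, the bromo member to one of 18.3 kcal/mol, a gap of 6.6 kcal/mol with the fluoro member as the lower.

Set against M06-2X/def2-TZVP, ωB97M-V/def2-TZVP moves the fluoro member's barrier by -0.8 kcal/mol and the bromo member's by -0.8 kcal/mol; the gap, the bromo member's barrier less the fluoro member's, stays at +6.6 kcal/mol: unchanged to the tenth.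

Across 461 counted pairs of 357 reactions in this class, barriers move by 1.0 kcal/mol in the median, gaps by 0.2 kcal/mol, each taken without its sign; in eight of ten pairs the gap moves by 0.6 kcal/mol at most; of the 335 pairs whose gap is called at M06-2X/def2-TZVP, the order at ωB97M-V/def2-TZVP is the same in 322, the reverse in none and too close to call in 13; this pair is among those counted.

Should a further pair of this class come up, take the gap at M06-2X/def2-TZVP as the estimate of the gap at ωB97M-V/def2-TZVP, usually to within 0.6 kcal/mol; a barrier by itself moves by 1.0 kcal/mol in the median, at least twice as far as a gap (0.2 kcal/mol); none of these numbers says how accurate either level is.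

The gap of this pair moves by 0.0 kcal/mol, which lies within the 0.6 kcal/mol that covers eight cases of ten; and the order stands: the lower barrier is the fluoro member's at M06-2X/def2-TZVP and at ωB97M-V/def2-TZVP.

How often such an estimate holds was counted on some computed cases of the class; for further cases it may hold less often.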